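Two bonds have to be made in `[N-:1]=[N+:9]=[O:3].c1ccc(C[C:7]#[CH:8])nc1>>c1ccc(C[c:7]2[n:1][n:9][o:3][cH:8]2)nc1`: O3-C8 and N1-C7. Nothing is drawn as broken outright, and O3-N9, N9-N1 and C8-C7 link the same atoms on both sides of the arrow. The oxygen end O3 of `[N-:1]=[N+:9]=[O:3]` goes to C8, the alkyne carbon that carries a hydrogen, and the nitrogen end N1 goes to C7, which carries the methylene link to the six-membered ring of `[CH:8]#[C:7]Cc1ccccn1`. In the product, C7, N1, N9, O3 and C8 make up a five-membered ring. The step drawn here, read from left to right, is a 1,3-dipolar cycloaddition of nitrous oxide to an alkyne.

Where does the path pass between these two sides? The saddle point and the minima on both sides were optimised at B3LYP-D3(BJ)/def2-SVP, and every other level below is a single point on those geometries. At the saddle point the reacting atoms form a ring of five atoms. Two questions stay open: how high does that saddle point stand, and how far does the number differ from level to level?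

Start with the level of the optimisation. The level is B3LYP-D3(BJ)/def2-SVP in the gas phase, the energies are given in electronic energy and a barrier is counted from the separated molecules, unless something else is named. For the height of the saddle point the calculation finds a barrier of 24.2 kcal/mol in electronic energy above the separated molecules at B3LYP-D3(BJ)/def2-SVP in the gas phase. The whole step carries a -45.6 kcal/mol reaction energy in electronic energy between the separate, relaxed molecules of the two sides at B3LYP-D3(BJ)/def2-SVP in the gas phase.

Which values belong to B3LYP/def2-SVP, on the same basis set? Its single points put the saddle point at a barrier of 28.3 kcal/mol in electronic energy above the separated molecules at B3LYP/def2-SVP//B3LYP-D3(BJ)/def2-SVP in the gas phase. Across the whole step they come to a -41.5 kcal/mol reaction energy in electronic energy between the separate, relaxed molecules of the two sides at B3LYP/def2-SVP//B3LYP-D3(BJ)/def2-SVP in the gas phase. Set against B3LYP-D3(BJ)/def2-SVP, B3LYP/def2-SVP//B3LYP-D3(BJ)/def2-SVP raises the barrier, counted from the separated molecules, by 4.1 kcal/mol; both barriers are in electronic energy in the gas phase.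

And PBE0-D3(BJ)/def2-SVP, again on that basis set? Here the saddle point stands at a barrier of 24.6 kcal/mol in electronic energy above the separated molecules at PBE0-D3(BJ)/def2-SVP//B3LYP-D3(BJ)/def2-SVP in the gas phase. The step as a whole has a -51.4 kcal/mol reaction energy in electronic energy between the separate, relaxed molecules of the two sides at PBE0-D3(BJ)/def2-SVP//B3LYP-D3(BJ)/def2-SVP in the gas phase. Set against B3LYP-D3(BJ)/def2-SVP, PBE0-D3(BJ)/def2-SVP//B3LYP-D3(BJ)/def2-SVP moves the barrier, counted from the separated molecules, by 0.4 kcal/mol: the two values count as about the same; both barriers are in electronic energy in the gas phase.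

Now M06-2X/6-311+G(d,p), on a different basis set. The saddle point lies at a barrier of 29.8 kcal/mol in electronic energy above the separated molecules at M06-2X/6-311+G(d,p)//B3LYP-D3(BJ)/def2-SVP in the gas phase. The step has a -44.8 kcal/mol reaction energy in electronic energy between the separate, relaxed molecules of the two sides at M06-2X/6-311+G(d,p)//B3LYP-D3(BJ)/def2-SVP in the gas phase. Set against B3LYP-D3(BJ)/def2-SVP, M06-2X/6-311+G(d,p)//B3LYP-D3(BJ)/def2-SVP raises the barrier, counted from the separated molecules, by 5.6 kcal/mol; both barriers are in electronic energy in the gas phase.

Which values does M06-2X/def2-TZVP bring, with the basis set changed once more? For the saddle point the calculation has a barrier of 32.5 kcal/mol in electronic energy above the separated molecules at M06-2X/def2-TZVP//B3LYP-D3(BJ)/def2-SVP in the gas phase. For the step it has a -42.2 kcal/mol reaction energy in electronic energy between the separate, relaxed molecules of the two sides at M06-2X/def2-TZVP//B3LYP-D3(BJ)/def2-SVP in the gas phase. Set against B3LYP-D3(BJ)/def2-SVP, M06-2X/def2-TZVP//B3LYP-D3(BJ)/def2-SVP raises the barrier, counted from the separated molecules, by 8.3 kcal/mol; both barriers are in electronic energy in the gas phase.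

And ωB97M-V/def2-TZVP, on the same basis set as the level before it? The saddle point now stands at a barrier of 29.4 kcal/mol in electronic energy above the separated molecules at ωB97M-V/def2-TZVP//B3LYP-D3(BJ)/def2-SVP in the gas phase. The step comes with a -45.5 kcal/mol reaction energy in electronic energy between the separate, relaxed molecules of the two sides at ωB97M-V/def2-TZVP//B3LYP-D3(BJ)/def2-SVP in the gas phase. Set against B3LYP-D3(BJ)/def2-SVP, ωB97M-V/def2-TZVP//B3LYP-D3(BJ)/def2-SVP raises the barrier, counted from the separated molecules, by 5.2 kcal/mol; both barriers are in electronic energy in the gas phase.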